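What barrier does the step `O=C1CC[N+:2](=[CH2:4])[N-:8]1.C/[N:3]=[CH:7]/CC(F)F>>C[N:3]1[N:8]2C(=O)CC[N:2]2[CH2:4][C@H:7]1CC(F)F` have at each level of theory applied to its optimised structures, and what reaction energy goes with each barrier?

Two bonds have to be made, C4-C7 and N8-N3, and the drawing shows no bond breaking outright. C4-N2 drops to a single bond, and C7-N3 drops to a single bond. In `[CH2:4]=[N+:2]1CCC(=O)[N-:8]1`, C4 is a methylene end doubly bonded to N2, which carries the positive charge. N8 carries the negative charge and is bonded to the carbonyl carbon. The ring of this molecule has five atoms. In `C/[N:3]=[CH:7]/CC(F)F`, C7 is doubly bonded to N3; N3 bears the methyl group and C7 bears the difluoroethyl group. In `C[N:3]1[C@H:7](CC(F)F)[CH2:4][N:2]2CCC(=O)[N:8]21`, both formal charges are gone, and N2, C4, C7, N3 and N8 stand in a new ring fused to the old one.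

The step drawn here, read from left to right, is a 1,3-dipolar cycloaddition of an azomethine imine to an imine. This way round is one of two ways in which these two partners could add; calculation alone does not settle which way such partners take in an experiment.

The saddle point of this step has the endo shape. It and the minima on both sides were optimised at B3LYP-D3(BJ)/def2-SVP, and every other level in this answer is a single point on those structures. The open questions are these. How high is the barrier at the level of the optimised structures? What does each of the other levels give for this same saddle point? What reaction energy belongs to each level? And how far does each barrier stand from the one at the level of the optimised structures?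

For what comes, energies are given in electronic energy at B3LYP-D3(BJ)/def2-SVP in the gas phase and a barrier is counted from the separated molecules, unless something else is named. Start with the level of the optimised structures: the saddle point stands at a 15.9 kcal/mol barrier in electronic energy above the separated molecules at B3LYP-D3(BJ)/def2-SVP in the gas phase. The first single point on the same structures gives a 24.6 kcal/mol barrier in electronic energy above the separated molecules at B3LYP/6-31G(d)//B3LYP-D3(BJ)/def2-SVP in the gas phase. The second returns a 25.3 kcal/mol barrier in electronic energy above the separated molecules at B3LYP/def2-SVP//B3LYP-D3(BJ)/def2-SVP in the gas phase. The third single point brings a 17.7 kcal/mol barrier in electronic energy above the separated molecules at ωB97X-D/def2-SVP//B3LYP-D3(BJ)/def2-SVP in the gas phase. The fourth comes out as a 23.8 kcal/mol barrier in electronic energy above the separated molecules at ωB97X-D/def2-TZVP//B3LYP-D3(BJ)/def2-SVP in the gas phase.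

Now the reaction energies, in the same order of levels. The optimised minima carry a reaction energy of -18.0 kcal/mol in electronic energy between the separate, relaxed molecules of the two sides at B3LYP-D3(BJ)/def2-SVP in the gas phase. First among the single points comes a reaction energy of -5.9 kcal/mol in electronic energy between the separate, relaxed molecules of the two sides at B3LYP/6-31G(d)//B3LYP-D3(BJ)/def2-SVP in the gas phase. Second comes a reaction energy of -7.6 kcal/mol in electronic energy between the separate, relaxed molecules of the two sides at B3LYP/def2-SVP//B3LYP-D3(BJ)/def2-SVP in the gas phase. Third stands a reaction energy of -26.5 kcal/mol in electronic energy between the separate, relaxed molecules of the two sides at ωB97X-D/def2-SVP//B3LYP-D3(BJ)/def2-SVP in the gas phase. The fourth single point brings a reaction energy of -15.9 kcal/mol in electronic energy between the separate, relaxed molecules of the two sides at ωB97X-D/def2-TZVP//B3LYP-D3(BJ)/def2-SVP in the gas phase.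

What separates each barrier from the one at the level of the optimised structures? For the first single point, going from B3LYP-D3(BJ)/def2-SVP to B3LYP/6-31G(d)//B3LYP-D3(BJ)/def2-SVP, in electronic energy in the gas phase, raises the barrier, counted from the separated molecules, by 8.7 kcal/mol. The dispersion term has its own entry here: at B3LYP-D3(BJ)/def2-SVP, in electronic energy, the D3(BJ) dispersion term lowers the barrier, counted from the separated molecules, by 9.4 kcal/mol. Two levels remain. Going from B3LYP-D3(BJ)/def2-SVP to ωB97X-D/def2-SVP//B3LYP-D3(BJ)/def2-SVP, in electronic energy in the gas phase, raises the barrier, counted from the separated molecules, by 1.8 kcal/mol. Going from B3LYP-D3(BJ)/def2-SVP to ωB97X-D/def2-TZVP//B3LYP-D3(BJ)/def2-SVP, in electronic energy in the gas phase, raises the barrier, counted from the separated molecules, by 7.9 kcal/mol.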